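What can be trusted before any calculation is the drawing, so the drawing comes first. The reactant is `CCc1cccc([C:9]2=[CH:4][C:8](=[O:5])[C:1](=[O:6])[O:7]2)c1`, a five-membered ring made of C9, C4, C8, C1 and O7. C9 carries a phenyl ring with an ethyl group on it, and a double bond joins C9 to C4, the one ring carbon that bears a hydrogen. C8 carries the carbonyl oxygen O5 and C1 carries the carbonyl oxygen O6, so two carbonyl carbons stand side by side in the ring. C1 is also bonded to the ring oxygen O7, and O7 links back to C9, the carbon with the aryl group.

What does the drawn step do to these atoms? It reads `CCc1cccc([C:9]2=[CH:4][C:8](=[O:5])[C:1](=[O:6])[O:7]2)c1>>CCc1cccc([C:9]([CH:4]=[C:8]=[O:5])=[O:7])c1.[C-:1]#[O+:6]`.

The step drawn here, read from left to right, is a loss of carbon monoxide from a furan-2,3-dione to an alpha-oxoketene.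

Which changes does the drawing force on us? Two ring bonds break, O7-C1 and C1-C8, so C1 leaves the ring with O6. In the remaining chain, O7-C9 rises to a double bond, C8-C4 rises to a double bond and C4-C9 drops to a single bond; in the departing carbon monoxide, C1-O6 rises to a triple bond. The drawing names these changes, and it gives no timing and no energy for any of them.

The forecaster reasoned that C1-C8 would be the weakest ring bond because it joined two electron-deficient carbons. It expected that bond to stretch first. The forecaster pictured C8 gaining ketene character as C1-C8 lengthened. O7-C1 should then break in a second part of the event, with O7 pushing the carbonyl out. The path was thought to run in two stages. The forecaster expected a central transition state. The forecaster reasoned that reactions of this family should go on moderate heating, and it guessed a barrier height from that.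

What has to be fixed before any of this can be tested? The terms of the numbers. The level is B3LYP-D3(BJ)/def2-SVP in the gas phase and the energies are given in electronic energy, unless something else is named; a barrier is counted from the minimum at the reactant end of the path. Charges are IAO charges and bond orders are Wiberg bond orders in the IAO basis.

Which atoms deserve watching along the path? The two bonds at C1 are the ones to follow, and a first point places them.

At 24% of the stretch of the path in which the bonds change the electronic energy at B3LYP-D3(BJ)/def2-SVP in the gas phase is 21.2 kcal/mol above the minimum at the reactant end of the path, with O7-C1 at 1.79 Å (bond order 0.53), C1-C8 at 1.77 Å (0.69).

How high does the path go? The calculation gives a 28.7 kcal/mol barrier in electronic energy above the minimum at the reactant end of the path at B3LYP-D3(BJ)/def2-SVP in the gas phase. Beside that figure stands a 28.4 kcal/mol barrier in electronic energy above the minimum at the reactant end of the path at ωB97M-V/def2-TZVP//B3LYP-D3(BJ)/def2-SVP in the gas phase. On the height, the blind forecast of 31.0 kcal/mol for the barrier in electronic energy above the minimum at the reactant end of the path at B3LYP-D3(BJ)/def2-SVP in the gas phase came out 2.3 kcal/mol too high.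

Where along the stretch does the summit stand? The transition state lies at 49% of the stretch of the path in which the bonds change. And what do the two bonds at C1 look like next to it?

At 50% of the stretch of the path in which the bonds change the electronic energy at B3LYP-D3(BJ)/def2-SVP in the gas phase is 28.7 kcal/mol above the minimum at the reactant end of the path, with O7-C1 at 2.08 Å (bond order 0.24), C1-C8 at 2.10 Å (0.34).

A position on the path is one measure, and the character of the saddle point is another question: the blind forecast that the transition state would be central does not hold: judged by how far the bond changes have come, the transition state is late.

Do the two bonds change at once, or one after the other? Each has to be timed on its own. O7-C1 reaches half of its change at 27% of the stretch of the path in which the bonds change. C1-C8 reaches half of its change at 43% of that stretch. At the transition state, C1-C8 is less advanced than O7-C1. Regarding the sequence, the blind forecast that C1-C8 would change before O7-C1 along the path does not hold: along the path O7-C1 changes before C1-C8. The forecast that the path would run in two stages does not hold: along the path the bonds change in one stage.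

What remains is to inspect the same two bonds once more, at the far reach of the stretch.

At 98% of the stretch of the path in which the bonds change the electronic energy at B3LYP-D3(BJ)/def2-SVP in the gas phase is 23.7 kcal/mol above the minimum at the reactant end of the path, with O7-C1 at 2.47 Å (bond order 0.07), C1-C8 at 2.71 Å (0.05). At 98% of that stretch the path is not yet at its end: the energy there lies 4.2 kcal/mol above the minimum at the product end of the path. The calculation finds a reaction energy of 19.5 kcal/mol in electronic energy between the minima at the two ends of the path at B3LYP-D3(BJ)/def2-SVP in the gas phase.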